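`[F-:4].C1C[C@@H:6]([Br:8])[CH2:2]C1`

Notes to self on the fluoride and bromocyclopentane elimination. The bonds that change: F4-H2 forms, H2-C2 breaks, C6-Br8 breaks, and C2-C6 rises to a double bond. Written out with labels the whole thing is `[F-:4].C1C[C@@H:6]([Br:8])[CH2:2]C1>>[FH:4].[Br-:8].C1C[CH:6]=[CH:2]C1`.

What the drawings say. The base is a bare fluoride ion, `[F-:4]`. The substrate is `[Br:8][CH:6]1CCC[CH2:2]1`, a five-membered carbon ring with one bromine on it. C6 carries Br8, and C2 is the ring carbon next door, which carries H2. On the product side there are three species: `[FH:4]`, which holds the hydrogen that was taken away, bromide `[Br-:8]`, and the ring alkene `C1=CCCC1`. The negative charge starts on F4 and ends on Br8. The shape of the transition state in the calculation is anti.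

Questions I want answered while walking along the path. Where in the stretch of bond changes does the transition state lie? Does the hydrogen leave C2 at the same pace as it arrives at F4? Does everything happen in one go, or is there a stop on the way? How high is the top?

Two conventions need fixing at this stage. For the bookkeeping of bonds, bond orders are Wiberg bond orders in the IAO basis. For the energies, barriers are counted from the complex of the two partners; the geometries were optimised in that medium too; unless something else is named they are given in electronic energy, in a conductor-like polarizable continuum model of acetonitrile, at B3LYP-D3(BJ)/ma-def2-SVP (with p functions on hydrogen).

Now the walk, from the reactant end. The thing to check in the middle of the stretch is how H2 stands between its two neighbours, and how long the link from C6 to the bromine has become. The computed path shows that at 50% of the stretch of the path in which the bonds change the electronic energy at B3LYP-D3(BJ)/ma-def2-SVP (with p functions on hydrogen) in a conductor-like polarizable continuum model of acetonitrile is 10.1 kcal/mol above the complex of the two partners, with F4-H2 at 1.51 Å (bond order 0.17), H2-C2 at 1.18 Å (0.67), C6-Br8 at 2.56 Å (0.45).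

Next question: where is the top? In the calculation the transition state lies at 57% of the stretch of the path in which the bonds change. The climb comes out as a barrier in electronic energy above the complex of the two partners at B3LYP-D3(BJ)/ma-def2-SVP (with p functions on hydrogen) in a conductor-like polarizable continuum model of acetonitrile that comes to 10.4 kcal/mol. A single-point check on the same geometries returns a barrier in electronic energy above the complex of the two partners at ωB97M-V/def2-TZVP//B3LYP-D3(BJ)/ma-def2-SVP (with p functions on hydrogen) in a conductor-like polarizable continuum model of acetonitrile that comes to 12.7 kcal/mol.

How do the three bonds stand relative to each other at that top? On the leaving-group side against the base side, at the transition state, C6-Br8 is further along than F4-H2. Against the bond from carbon to hydrogen, at the transition state, C6-Br8 is further along than H2-C2. As for the overall position, judged by how far the bond changes have come, the transition state is central.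

Then the hydrogen itself. It has one bond to give up and one to take on, and the question was whether these two events are coupled. The analysis of the path says that along the path H2-C2 and F4-H2 change together. On the question of a stop on the way, the path runs in one stage.

Last thing to look at is the product end of the stretch: whether H2 now belongs to the fluorine, what is left between it and C2, and how distant the bromide is from C6. Close to the end, at 97% of the stretch of the path in which the bonds change the electronic energy at B3LYP-D3(BJ)/ma-def2-SVP (with p functions on hydrogen) in a conductor-like polarizable continuum model of acetonitrile is 5.1 kcal/mol below the complex of the two partners, with F4-H2 at 0.97 Å (bond order 0.63), H2-C2 at 1.81 Å (0.11), C6-Br8 at 2.93 Å (0.03).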